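How far apart do the two methylene ends of this molecule still stand when the step passes its saddle point?

The step as drawn is `C[N+:9]([C-:6](Oc1ccccc1)[CH:7]=[CH2:4])=[CH2:2]>>C[N:9]1[C:6](Oc2ccccc2)=[CH:7][CH2:4][CH2:2]1`.

As drawn, from left to right, this step is a 1,5-electrocyclisation of a C-vinyl azomethine ylide.

Which bonds have to change? C2 and C4 are unbonded on the left and joined on the right, so C2-C4 is the new bond, and it closes a ring of five atoms: N9, C6, C7, C4 and C2. No bond breaks outright. Around the ring the drawing shifts the double bonds: N9-C2 drops to a single bond, C7-C4 drops to a single bond, and C6-C7 rises to a double bond.

Which groups sit on or next to the reacting atoms? C2 and C4 each carry two hydrogens and no substituent. N9 bears a methyl group and keeps it in the product. C6 is bonded to N9, to C7 and to the oxygen of the phenoxy group, and it keeps all three. The formal charges of the left side stand on N9 and C6, and the right side has none.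

What does the saddle point look like? The optimised structure has a C2-C4 distance of 2.47 Å at the transition state, against a C2-C4 distance of 1.55 Å at the product end of the path.

How far has the new bond come? Here, charges are IAO charges and bond orders are Wiberg bond orders in the IAO basis, at B3LYP-D3(BJ)/def2-SVP. In these terms, C2-C4 stands at 31% of its change in bond order at the transition state, with a bond order of 0.44 for C2-C4.

And the three bonds around the ring? The same structure carries a bond order of 1.26 for N9-C2, a bond order of 1.46 for C7-C4 and a bond order of 1.45 for C6-C7.

Where between reactant and product does this place the structure? The saddle point is early.

Does an intermediate interrupt the way there? The path runs in one stage.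

What charge do the two ends carry as they approach each other? The calculation puts a charge of -0.34 e on C2 at the reactant end of the path and a charge of -0.28 e on C2 at the transition state. The other end shows a charge of -0.36 e on C4 at the reactant end of the path and a charge of -0.33 e on C4 at the transition state.

How high is the climb, and where does the step end? For the energies, unless something else is named, an energy here is an electronic energy at ωB97M-V/def2-TZVP on geometries from B3LYP-D3(BJ)/def2-SVP in the gas phase, and a barrier is counted from the reactant at its lowest located minimum. The climb to the saddle point is a barrier in electronic energy above the reactant at its lowest located minimum at ωB97M-V/def2-TZVP//B3LYP-D3(BJ)/def2-SVP in the gas phase that comes to 9.8 kcal/mol. Closing the ring comes with a reaction energy of -45.9 kcal/mol in electronic energy between the separate, relaxed molecules of the two sides at ωB97M-V/def2-TZVP//B3LYP-D3(BJ)/def2-SVP in the gas phase.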